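`COC[C:8](=[C:3]=[O:7])[C:2](C)=[O:5].C[C:4]#[CH:1]>>COC[c:8]1[c:3](=[O:7])[cH:1][c:4](C)[o:5][c:2]1C`

`C[C:2](=[O:5])[C:8](C(F)F)=[C:3]=[O:7].C[C:4]#[CH:1]>>C[c:2]1[o:5][c:4](C)[cH:1][c:3](=[O:7])[c:8]1C(F)F`

The two reactions drawn here belong to one class: read from left to right, each is a [4+2] cycloaddition of an alpha-oxoketene with an alkyne to a 4H-pyran-4-one.

Common to the methoxymethyl member and the difluoromethyl member are the alkyne, propyne, and the reacting frame of the alpha-oxoketene. In propyne, C4 bears the methyl group and C1 bears hydrogen. In the alpha-oxoketene, C8 is double-bonded to the ketene carbon C3, which carries O7, and single-bonded to the acetyl carbon C2, which carries O5 and a methyl group. Two bonds form in each reaction: O5-C4 and C3-C1. No bond breaks outright. Instead, O5-C2 drops to a single bond, C8-C3 drops to a single bond, C4-C1 drops to a double bond, and C2-C8 rises to a double bond. The one group that is changed stands on C8: a methoxymethyl group in the methoxymethyl member, a difluoromethyl group in the difluoromethyl member. C8 takes part in neither new bond, and it is directly bonded to C3, an atom that gains a bond. Each product is a neutral six-membered ring of five carbons and one oxygen. In it, O5 links C2 and C4, C3 is a ring ketone carbon bearing O7, C1 keeps its hydrogen, methyl groups stand on C2 and C4, and C8 carries the changed group between C2 and C3.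

The level and the medium stay the same throughout: B3LYP-D3(BJ)/def2-SVP, in the gas phase; no lower barrier is named where the two lie within 1.0 kcal/mol; one set of geometries, from B3LYP-D3(BJ)/def2-SVP, serves both kinds of energy, and the harmonic frequencies come from there too; for either member a barrier is the height above the separated molecules; a zero-point-corrected energy holds the electronic energy and the zero-point energy of the harmonic vibrations. The methoxymethyl member comes to a barrier of 13.4 kcal/mol in electronic energy, the difluoromethyl member to one of 11.5 kcal/mol, a gap of 1.9 kcal/mol with the difluoromethyl member as the lower. In the zero-point-corrected energy the barrier is 14.4 kcal/mol for the methoxymethyl member and 12.5 kcal/mol for the difluoromethyl member; between the two lies a gap of 1.9 kcal/mol, the difluoromethyl member being the lower. Going from electronic energy to the zero-point-corrected energy, the barrier of the methoxymethyl member moves by +1.0 kcal/mol, that of the difluoromethyl member by +1.0 kcal/mol: taken as the difluoromethyl member's barrier less the methoxymethyl member's, the gap is -1.9 kcal/mol before the change and after, the same to the tenth. Among 299 counted pairs that 216 reactions of the class form, the median size of a barrier's move is 1.0 kcal/mol, that of a gap's move 0.1 kcal/mol; 0.2 kcal/mol or less is the move of eight gaps in ten; of the 196 pairs whose gap is called in electronic energy, the order in the zero-point-corrected energy is the same in 194, the reverse in none and too close to call in 2; this pair is one of those counted. Turning to a further pair of the class, the estimate of the gap in the zero-point-corrected energy is the gap in electronic energy, to within 0.2 kcal/mol in eight cases of ten; the barriers themselves move at least twice as far: 1.0 kcal/mol in the median against 0.1 kcal/mol; how true the harmonic treatment is lies outside these numbers. Here the gap moves by 0.0 kcal/mol, which is within the allowance of 0.2 kcal/mol; the order of the two holds, with the difluoromethyl member the lower in electronic energy as in the zero-point-corrected energy.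

How often such an estimate holds was counted on some computed cases of the class; for further cases it may hold less often.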